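How high is the barrier of the step drawn here? The reaction, with labels on the reacting atoms, is `O=C(c1cccc(Cl)c1)N(c1c(ncc([c:5]1)-c1ccc2c(sc(n2)NC(C)=O)c1)Cl)C[CH:1]=[CH2:3]>>c1(ncc([c:5]2[CH2:3][CH:1]CN(c21)C(=O)c1cccc(c1)Cl)-c1ccc2nc(NC(C)=O)sc2c1)Cl`. What happens here is an attack of an aryl radical on an allyl group that makes a six-membered ring.

What has to be known before any energy is named? The bonds come first. In the reactant, C5 is a carbon of the pyridine ring and carries the unpaired electron. On one side of it stands the ring carbon bearing the amide nitrogen; on the other stands the ring carbon bearing the benzothiazole group. The amide nitrogen also carries the chlorobenzoyl group and the allyl group, whose inner carbon is C1 and whose terminal methylene carbon is C3. The new bond is C3-C5. C3-C1 becomes single, and the product as drawn has its unpaired electron on C1. The drawing gives no distance and no energy, so these have to come from the calculation.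

How close are C3 and C5 at the saddle point? The transition state has C3-C5 of length 2.35 Å in the transition state, and the product has C3-C5 measuring 1.51 Å at the path's end. And what of the allyl double bond? The reactant has a C3-C1 separation of 1.32 Å at the path's start, and the transition state has a C3-C1 separation of 1.35 Å at the saddle point. The product has C3-C1 at 1.49 Å in the path's last minimum.

Now the energy, which needs its convention stated: barriers start from the starting minimum, in gas-phase free energy (1 atm, 298 K, Grimme's treatment of low modes). OrbMol v2 (a neural network potential) produced both energies and geometries. What, then, does this saddle point cost? The step has a barrier of 3.8 kcal/mol. And where does the step finish? The computation yields a -37.6 kcal/mol reaction energy from start to end of the path. The path was followed from a single initial conformer. The potential stands in for ωB97M-V with def2-TZVPD.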